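What is taken apart in this four-membered ring, and what stands on each side of the step?

Start with the drawing and the groups on the reacting atoms: `C[C@@H:4]1[CH2:2][O:5][C:8]1=O>>C[CH:4]=[C:8]=O.[CH2:2]=[O:5]`. As drawn, from left to right, this step is a [2+2] cycloreversion of a beta-lactone to a ketene and a carbonyl compound. On the left stands one molecule, `C[C@@H:4]1[CH2:2][O:5][C:8]1=O`, whose four-membered ring is made of C4, C2, O5 and C8. C4 bears a methyl group and a hydrogen, and it is the one stereocentre of the ring. C2 is a methylene group, O5 is the ring oxygen, and C8 is the carbonyl carbon of the lactone. On the right stand two molecules: the ketene `C[CH:4]=[C:8]=O`, which holds C4 and C8, and formaldehyde `[CH2:2]=[O:5]`, which holds C2 and O5. Two bonds break, C4-C2 and O5-C8. No pair of atoms gains a new connection: C4-C8 rises to a double bond, and C2-O5 rises to a double bond. On the product side, C4 is no stereocentre.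

Energies, geometries and harmonic frequencies alike come from B3LYP-D3(BJ)/def2-SVP, gas phase; both reaction energies are differences between the separate, relaxed molecules of the two sides, product side less reactant side; throughout this class one molecule becomes two. This step's reaction energy: 37.7 kcal/mol in electronic energy, 31.7 kcal/mol with zero-point energy; the correction is -6.0 kcal/mol. Zero-point energy is what vibrations hold even at absolute zero; where one molecule splits, some of its vibrations turn into translation and rotation of the two parts, which takes from the product side's zero-point energy. Leaving the class aside and counting all 8,144 computed steps in which one molecule becomes two, none larger than 24 non-hydrogen atoms, the corrections centre on a median of -3.8 kcal/mol, with four in five between -5.0 kcal/mol and -2.4 kcal/mol; for a step whose class is not counted, that gives: electronic reaction energy less 3.8 kcal/mol, margin 1.4 kcal/mol. Set apart as this class, 167 counted steps show a median correction of -5.1 kcal/mol, with -5.8 kcal/mol to -4.6 kcal/mol for four in five; the step told here stands under that range. With the class known, take 5.1 kcal/mol off a further step's electronic reaction energy to get the one with zero-point energy, with a margin of 0.7 kcal/mol, that range's farthest reach from its median; such a margin covers the correction alone and says nothing of how accurate either reaction energy is. Here the rule by the count of molecules yields 33.9 kcal/mol and the calculation 31.7 kcal/mol: a gap of 2.2 kcal/mol, outside that rule's margin of 1.4 kcal/mol. The class's rule, worked likewise: 37.7 kcal/mol less 5.1 kcal/mol gives 32.6 kcal/mol, 0.9 kcal/mol from the computed 31.7 kcal/mol, outside the class's margin of 0.7 kcal/mol; the nearer estimate is the class's.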